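A: Take `CC(C)[C@H:8]([O:4][CH:5]=[CH2:9])[CH:6]=[CH2:3]`. C8 carries an isopropyl group, the ether oxygen O4 and the vinyl group that begins at C6. O4 is also bonded to C5 of a second vinyl group. The two chain ends, C9 and C3, are plain methylene carbons.

B: And the product `CC(C)/[CH:8]=[CH:6]/[CH2:3][CH2:9][CH:5]=[O:4]` is an aldehyde with an alkene between C8 and C6. Which bonds have to change?

A: C9-C3 forms and O4-C8 breaks. C5-O4 rises to a double bond, and C8-C6 rises to a double bond. C9-C5 drops to a single bond, and C6-C3 drops to a single bond. The six reacting atoms form a ring, taken here as a chair.

B: What would one expect from the drawing alone?

A: The forecaster reasoned that the alkyl group on C8 should steady a partial positive character there while oxygen draws electron density. It expected the break to be further along than the new bond. The forecaster thought the unsubstituted ends would meet freely, so the forming bond should be rather long. It also expected the alkyl group to bring the barrier somewhat below the usual region.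

B: How long are the two bonds at the saddle point?

A: The optimised geometry has C9-C3 at 2.39 Å and O4-C8 at 1.95 Å at the transition state. For the forming bond, the forecast of 2.20 Å for C9-C3 came out 0.19 Å too short. For the breaking bond, the forecast of 1.92 Å for O4-C8 came out 0.03 Å too short, which counts as a hit.

B: How far has each come in bond order?

A: A word on definitions: the charges are IAO charges and the bond orders are of Wiberg's kind, in the IAO basis, at B3LYP-D3(BJ)/def2-SVP. At this level O4-C8 has covered 56% of the way to its product bond order at the transition state, and C9-C3 has covered 30% of the way to its product bond order. On which is further, the blind forecast that O4-C8 would be further along than C9-C3 at the transition state holds: O4-C8 is further along than C9-C3 at the transition state.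

B: Does oxygen take up charge?

A: The calculation gives O4 with a charge of -0.34 e at the reactant end of the path and O4 with a charge of -0.44 e at the transition state. Overall, this is a central transition state.

B: How high is the barrier?

A: The convention: unless something else is named, an energy here is an electronic energy at ωB97M-V/def2-TZVP on geometries from B3LYP-D3(BJ)/def2-SVP in the gas phase, and a barrier is counted from the reactant at its lowest located minimum. This level gives a barrier of 31.3 kcal/mol, and the step ends with a reaction energy of -17.0 kcal/mol between the separate, relaxed molecules of the two sides at ωB97M-V/def2-TZVP.

B: And the guess?

A: On the height, the blind forecast of 27.0 kcal/mol for the barrier at ωB97M-V/def2-TZVP came out 4.3 kcal/mol too low.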